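We begin at the reactant end of the path, where every bond stands as drawn, so let us put the whole step on the board: `CO[C:7](=[CH2:9])[CH-:8][N+:1]#[C:4]c1ccncc1>>CO[C:7]1=[CH:8][N:1]=[C:4](c2ccncc2)[CH2:9]1`. We read the left side from the methoxy group. It stands on C7, and C7 carries two further neighbours: the methylene end C9, through a double bond, and C8, through a single bond. C8 holds one hydrogen and the formal negative charge. From C8 we go on to N1, which holds the formal positive charge and is triple-bonded to C4. C4 in turn carries the pyridine ring. So the chain runs C9, C7, C8, N1, C4, five atoms in sequence, with a methylene carbon at one end and the carbon bearing the pyridine ring at the other.

As drawn, from left to right, this step is a 1,5-electrocyclisation of a C-vinyl nitrile ylide.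

On the right-hand side the two ends of that chain are joined. The product as drawn holds a new five-membered ring, with the methoxy group and the pyridine ring as its substituents. One bond forms, C4-C9. Around the ring the drawing moves the multiple bonds: C7-C9 drops to a single bond, C8-C7 rises to a double bond, and C4-N1, drawn triple on the left, is drawn double on the right. N1 and C8 lose their formal charges, so the product is neutral as drawn.

Now the energies, and here the level is B3LYP-D3(BJ)/def2-SVP in the gas phase, energies are told in electronic energy and a barrier is measured from the minimum at the reactant end of the path, save where something else is named. The bond orders are of Wiberg's kind, in the IAO basis. The path has a single stage. Our eyes go to C4 and C9, the two atoms of the new bond. 2% of the way along the stretch of the path in which the bonds change, the electronic energy at B3LYP-D3(BJ)/def2-SVP in the gas phase lies 9.5 kcal/mol above the minimum at the reactant end of the path; C4-C9 measures 2.75 Å (bond order 0.11).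

Where does the transition state lie? The transition state lies at 30% of the stretch of the path in which the bonds change. How high does it stand? The climb comes out as a 12.3 kcal/mol barrier at B3LYP-D3(BJ)/def2-SVP in the gas phase, in electronic energy, above the minimum at the reactant end of the path. Beside it we write a 10.8 kcal/mol barrier at ωB97M-V/def2-TZVP//B3LYP-D3(BJ)/def2-SVP in the gas phase, in electronic energy, above the minimum at the reactant end of the path. How far has the bond change come at this saddle point? Judged by how far the bond change has come at the transition state, 24% (under 40% early, over 60% late), the transition state is early; the per cent of the stretch says where it lies on the way, which is another measure.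

Where on the stretch is C4-C9 half changed? C4-C9 is half changed at 50% of the stretch of the path in which the bonds change. We go on along the path and look again at C4 and C9.

99% of the way along the stretch of the path in which the bonds change, the electronic energy at B3LYP-D3(BJ)/def2-SVP in the gas phase lies 24.5 kcal/mol below the minimum at the reactant end of the path; C4-C9 measures 1.66 Å (bond order 0.95). The point at 99% of that stretch is not the path's end: its energy stands 16.1 kcal/mol above the minimum at the product end of the path. The calculation finds a -40.6 kcal/mol reaction energy at B3LYP-D3(BJ)/def2-SVP in the gas phase, in electronic energy, between the minima at the two ends of the path.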